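`COC(OC)/[CH:6]=[CH:2]/[CH2:9][O:8][C:3]#[N:7]`

I start with the bonds. N7-C6 forms. O8-C9 breaks. Those are the two sigma changes in `COC(OC)/[CH:6]=[CH:2]/[CH2:9][O:8][C:3]#[N:7]>>COC(OC)[C@@H:6]([CH:2]=[CH2:9])[N:7]=[C:3]=[O:8]`. Around them the multiple bonds are redrawn. C9-C2 rises to a double bond. C2-C6 drops to a single bond. C3-O8 rises to a double bond. N7-C3 is drawn triple in the reactant and double in the product.

I trace the chain in `COC(OC)/[CH:6]=[CH:2]/[CH2:9][O:8][C:3]#[N:7]`: C6, C2, C9, O8, C3, N7. Six atoms in a row, with N7 at one end and C6 at the other. At the saddle point the reacting atoms form a ring of six. The dimethoxymethyl group hangs on C6 and takes no part in the bond changes. In `COC(OC)[C@@H:6]([CH:2]=[CH2:9])[N:7]=[C:3]=[O:8]` C6 carries four different groups, so it is a stereocentre, and C9 has become a terminal methylene.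

The saddle point and the minima on both sides were optimised at B3LYP-D3(BJ)/def2-SVP. All other levels are single points on those structures. My questions: how high is the barrier at the geometry's own level? What does each other level make of it? How does the reaction energy come out?

I fix the convention now: what follows is electronic energy at B3LYP-D3(BJ)/def2-SVP in the gas phase wherever nothing else is named, with each barrier counted from the reactant at its lowest located minimum.

For the climb, the calculation finds a barrier in electronic energy above the reactant at its lowest located minimum at B3LYP-D3(BJ)/def2-SVP in the gas phase that comes to 14.2 kcal/mol. Across the step it comes to a -31.2 kcal/mol reaction energy in electronic energy between the separate, relaxed molecules of the two sides at B3LYP-D3(BJ)/def2-SVP in the gas phase.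

Next I keep the same functional name and swap the basis set. The single points yield a barrier in electronic energy above the reactant at its lowest located minimum at B3LYP-D3(BJ)/6-31G(d)//B3LYP-D3(BJ)/def2-SVP in the gas phase that comes to 13.2 kcal/mol. Against the starting level, going from B3LYP-D3(BJ)/def2-SVP to B3LYP-D3(BJ)/6-31G(d)//B3LYP-D3(BJ)/def2-SVP, in electronic energy in the gas phase, moves the barrier, counted from the reactant at its lowest located minimum, by 1.0 kcal/mol, which counts as about the same. The two sides are separated by a -27.3 kcal/mol reaction energy in electronic energy between the separate, relaxed molecules of the two sides at B3LYP-D3(BJ)/6-31G(d)//B3LYP-D3(BJ)/def2-SVP in the gas phase.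

Now the range-separated level that shares the basis set of the geometry. Here I get a barrier in electronic energy above the reactant at its lowest located minimum at ωB97X-D/def2-SVP//B3LYP-D3(BJ)/def2-SVP in the gas phase that comes to 20.8 kcal/mol. In this case going from B3LYP-D3(BJ)/def2-SVP to ωB97X-D/def2-SVP//B3LYP-D3(BJ)/def2-SVP, in electronic energy in the gas phase, raises the barrier, counted from the reactant at its lowest located minimum, by 6.6 kcal/mol. The step as a whole has a -31.8 kcal/mol reaction energy in electronic energy between the separate, relaxed molecules of the two sides at ωB97X-D/def2-SVP//B3LYP-D3(BJ)/def2-SVP in the gas phase.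

On to its relative with the triple-zeta basis. The result is a barrier in electronic energy above the reactant at its lowest located minimum at ωB97M-V/def2-TZVP//B3LYP-D3(BJ)/def2-SVP in the gas phase that comes to 18.8 kcal/mol. For the shift, going from B3LYP-D3(BJ)/def2-SVP to ωB97M-V/def2-TZVP//B3LYP-D3(BJ)/def2-SVP, in electronic energy in the gas phase, raises the barrier, counted from the reactant at its lowest located minimum, by 4.6 kcal/mol. Beside it stands a -27.0 kcal/mol reaction energy in electronic energy between the separate, relaxed molecules of the two sides at ωB97M-V/def2-TZVP//B3LYP-D3(BJ)/def2-SVP in the gas phase.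

One level remains. It shows a barrier in electronic energy above the reactant at its lowest located minimum at M06-2X/6-311+G(d,p)//B3LYP-D3(BJ)/def2-SVP in the gas phase that comes to 21.4 kcal/mol. Its energy balance is a -25.5 kcal/mol reaction energy in electronic energy between the separate, relaxed molecules of the two sides at M06-2X/6-311+G(d,p)//B3LYP-D3(BJ)/def2-SVP in the gas phase. As for the shift, going from B3LYP-D3(BJ)/def2-SVP to M06-2X/6-311+G(d,p)//B3LYP-D3(BJ)/def2-SVP, in electronic energy in the gas phase, raises the barrier, counted from the reactant at its lowest located minimum, by 7.2 kcal/mol.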